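How high is the barrier when this ring moves? Start with the drawing.

`O=S(c1ccc(cc1)-c1ccccc1)([N:8]1[C@H:2]([C@H:3]([NH:5][CH2:6][CH2:10]1)[C:4](O)=O)[C:9](O)=[O:7])=O`

The ring carries a sulfonyl group with a biphenyl on N8, and acid groups sit on the neighbouring carbons C2 and C3. The moving part, C3-C2-N8-C10-C6-N5, takes in all the atoms of the ring. What happens here is a piperazine ring leaving its chair. The chair is the one in which C4 on C3 is equatorial, C9 on C2 is axial and H5 on N5 is axial. The source of both energies and geometries is the neural network potential OrbMol v2.

The forecaster treated the ring as a plain saturated diamine and reckoned that several features here would bring down both the barrier and the end point. N8 carried the sulfonyl group and sat almost flat, which gave the ring a soft spot, since torsions about that atom cost less than those about a pyramidal amine, and the top of the barrier ought to come earlier and cheaper. C9 on C2 was thought to lie axial to stay clear of the sulfonyl group, and the forecaster allowed for some of that strain returning as the ring twisted, though not severely. The two neighbouring acid groups began gauche, and the twist would change their dihedral angle, straining or reshaping any hydrogen bonding between them. The forecaster pictured a good internal contact in the chair among the acids and the lone pair on N5, partly broken at the top of the barrier and partly recovered in the flexible twist-boat, perhaps with a sulfonyl oxygen, which offset some of the ring strain. H5 on N5 was dismissed as small, worth only a modest change in the direction of the lone pair. The verdict was a barrier slightly below that of the parent ring and a moderately uphill end point.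

The potential approximates ωB97M-V in def2-TZVPD. The two minima are a chair and a twist-boat. Gas-phase electronic energy is meant, counted from the first minimum. The path crosses a saddle point 9.0 kcal/mol above the start. The path started from one initial conformer. For the barrier the forecast was 8.5 kcal/mol, 0.5 kcal/mol too low. The second minimum sits 1.6 kcal/mol above the first. The guess of 4.5 kcal/mol for end minus start proved 2.9 kcal/mol too high. That leaves 7.4 kcal/mol for the reverse step. The angle sum at N5 moves from about 335° through 342° at the top of the barrier to about 335°. C2-C9 turns as well on the way. A chair with an axial group need not be the lower of the ring's two chairs. This is the first leg of a ring inversion; the way on to the other chair was not computed.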